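`CO[C:3]([O:9][CH2:8][C:5](OC(C)C)=[CH2:4])=[CH2:7]`

Notes to self on what "the barrier" means for this rearrangement. The ring in which everything happens has six atoms: C3, O9, C8, C5, C4 and C7, and in the calculation the saddle point has them in a boat shape. The reactant is `CO[C:3]([O:9][CH2:8][C:5](OC(C)C)=[CH2:4])=[CH2:7]`. Reading it off: C3 carries a methoxy group, a double bond to the methylene C7, and O9. O9 is joined to the methylene C8, which hangs on C5. C5 carries the isopropoxy group and a double bond to the methylene C4. The product is `CO[C:3](=[O:9])[CH2:7][CH2:4][C:5](OC(C)C)=[CH2:8]`.

What has to change is plain from the two drawings. C7-C4 forms between the two methylene ends. O9-C8 breaks. C3-O9 rises to a double bond, which turns C3 into the carbon of a methyl ester. C8-C5 rises to a double bond too. C7-C3 drops to a single bond, and C5-C4 drops to a single bond. One molecule in, one molecule out.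

Open questions for later me: how high is the saddle point, and counted from where? What do other levels give on the same geometries?

Convention before any energy: the level is ωB97M-V/def2-TZVP//B3LYP-D3(BJ)/def2-SVP in the gas phase and the energies are given in electronic energy, unless something else is named; a barrier is counted from the reactant at its lowest located minimum. With that, the climb comes out as a barrier of 30.9 kcal/mol in electronic energy above the reactant at its lowest located minimum at ωB97M-V/def2-TZVP//B3LYP-D3(BJ)/def2-SVP in the gas phase.

Starting point of the count. There is only one molecule, but the minimum at the reactant end of the path is a zero of its own, and from it the same saddle point stands at a barrier of 29.4 kcal/mol in electronic energy above the minimum at the reactant end of the path at ωB97M-V/def2-TZVP//B3LYP-D3(BJ)/def2-SVP in the gas phase.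

Now the level of theory. Side by side: keeping the structures of the saddle point and of the minima on both sides as B3LYP-D3(BJ)/def2-SVP gave them, the barrier in electronic energy above the reactant at its lowest located minimum in the gas phase is 24.3 kcal/mol at B3LYP-D3(BJ)/def2-SVP, 22.3 kcal/mol at B3LYP-D3(BJ)/6-31G(d), 29.4 kcal/mol at ωB97X-D/6-311+G(d,p) and 30.9 kcal/mol at ωB97M-V/def2-TZVP. Against the level that made the geometries, going from B3LYP-D3(BJ)/def2-SVP to B3LYP-D3(BJ)/6-31G(d)//B3LYP-D3(BJ)/def2-SVP, in electronic energy in the gas phase, lowers the barrier, counted from the reactant at its lowest located minimum, by 1.9 kcal/mol. For the other functional with a shift on hand, going from B3LYP-D3(BJ)/def2-SVP to ωB97X-D/6-311+G(d,p)//B3LYP-D3(BJ)/def2-SVP, in electronic energy in the gas phase, raises the barrier, counted from the reactant at its lowest located minimum, by 5.1 kcal/mol.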